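Student: What happens in this step, `N(c1c2ncn([C@@H]3O[C@@H]([C@H]([C@H]3O)O)C[N:1](C(C)C)CCC[CH2:3][Br:8])c2ncn1)Cc1cccc(c1)F>>c12c(ncnc1n(cn2)[C@@H]1O[C@H](C[N+:1]2(C(C)C)CCC[CH2:3]2)[C@H]([C@H]1O)O)NCc1cc(F)ccc1.[Br-:8]`, and how high is its barrier?

Tutor: Look at the two bonds that change: N1-C3 forms and C3-Br8 breaks. What happens here is a displacement of bromide by an amine of the same chain, which closes a ring. Now read the surroundings of those atoms. In the reactant, N1 carries three groups: an isopropyl group, a methylene group joining it to the sugar ring, and the chain of four carbons whose far carbon is C3. C3 is a methylene end, bonded to one chain carbon and to Br8. The sugar ring, with its two hydroxyl groups and its purine, lies beyond that methylene group, and none of its bonds changes. Counting around the drawn product, the new ring has five atoms, one nitrogen and four carbons. That nitrogen bears a formal positive charge, and the bromine appears as bromide, with a negative charge.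

Three questions come from this. How far is C3-Br8 stretched at the transition state? How close are N1 and C3 there? How much of each bond is present?

For comparison, the computed structure has a C3-Br8 distance of 1.95 Å at the path's start. The saddle point shows 1.99 Å for N1-C3 and 2.52 Å for C3-Br8 at the transition state. The closed ring has N1-C3 measuring 1.53 Å at the product end of the path. On the third question, note that Wiberg bond orders were taken from GFN2-xTB. The computation gives a bond order of 0.36 for N1-C3 in the transition state and a bond order of 0.52 for C3-Br8.

Now for the energies you asked about. Structures and energies were taken from OrbMol v2 (a neural network potential). Throughout, energies are gas-phase free energy (low modes after Grimme, 1 atm and 298 K), measured from the minimum at the start of the path, except where stated. The climb comes out as a 31.4 kcal/mol barrier. And the balance of the whole step? Computed, it comes to a 7.2 kcal/mol reaction energy, from the first minimum to the last, with the products together as an ion pair. A single initial conformer stands behind the barrier. The potential was fitted to ωB97M-V with def2-TZVPD. The reaction energy is uphill only because nothing solvates the ions in the gas phase: in a polar solvent such a ring closure runs downhill, to the ammonium salt.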